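`C[C:4]#[N+:8][C-:6](c1ccccc1F)[CH:1]=[CH2:7]`

The question is what the barrier of this step comes to, and from which starting point and at which level of theory that number is counted.

Start with the reactant as drawn. C4 carries a methyl group and is triple-bonded to N8, which bears the formal positive charge. N8 is joined to C6, which bears the formal negative charge. C6 carries a phenyl ring with a fluorine atom in the ortho position, and also a vinyl group, whose inner carbon is C1 and whose methylene end is C7. The reaction as drawn is `C[C:4]#[N+:8][C-:6](c1ccccc1F)[CH:1]=[CH2:7]>>C[C:4]1=[N:8][C:6](c2ccccc2F)=[CH:1][CH2:7]1`.

The step drawn here, read from left to right, is a 1,5-electrocyclisation of a C-vinyl nitrile ylide.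

The chain runs C4, N8, C6, C1, C7, and its two ends meet: C4-C7 is the new bond. The product holds a five-membered ring. In the drawing, C1-C7 drops to a single bond and C6-C1 rises to a double bond, while C4-N8 goes from triple to double. The methyl group stays on C4 and the fluorinated ring stays on C6, and both formal charges are gone from the product.

How high is the saddle point of this step? From which minimum is the count taken? How far does the number move on the same geometries when the level of theory changes? And where does the step end?

Barriers are counted from the reactant at its lowest located minimum; unless something else is named they are given in electronic energy, in the gas phase, at ωB97M-V/def2-TZVP//B3LYP-D3(BJ)/def2-SVP. On this count the step has a barrier in electronic energy above the reactant at its lowest located minimum at ωB97M-V/def2-TZVP//B3LYP-D3(BJ)/def2-SVP in the gas phase that comes to 8.4 kcal/mol.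

The path also has a minimum at its reactant end, and that minimum is a starting point of its own. Taken from that point, the calculation finds a barrier in electronic energy above the minimum at the reactant end of the path at ωB97M-V/def2-TZVP//B3LYP-D3(BJ)/def2-SVP in the gas phase that comes to 8.4 kcal/mol.

The next variable is the level of theory, with the structures left unchanged. The barrier in electronic energy above the reactant at its lowest located minimum in the gas phase, always with the saddle point and the minima on both sides as optimised at B3LYP-D3(BJ)/def2-SVP, comes to 10.5 kcal/mol at B3LYP-D3(BJ)/def2-SVP, 9.4 kcal/mol at B3LYP-D3(BJ)/6-31G(d), 10.4 kcal/mol at M06-2X/6-311+G(d,p), 9.8 kcal/mol at PBE0-D3(BJ)/def2-SVP and 8.4 kcal/mol at ωB97M-V/def2-TZVP.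

Each of these levels can be set against the one that supplied the geometries. Taking them in turn, in electronic energy in the gas phase, the change from B3LYP-D3(BJ)/def2-SVP to B3LYP-D3(BJ)/6-31G(d)//B3LYP-D3(BJ)/def2-SVP lowers the barrier, counted from the reactant at its lowest located minimum, by 1.1 kcal/mol. Next, in electronic energy in the gas phase, the change from B3LYP-D3(BJ)/def2-SVP to M06-2X/6-311+G(d,p)//B3LYP-D3(BJ)/def2-SVP moves the barrier, counted from the reactant at its lowest located minimum, by 0.1 kcal/mol, which counts as about the same. Finally, in electronic energy in the gas phase, the change from B3LYP-D3(BJ)/def2-SVP to PBE0-D3(BJ)/def2-SVP//B3LYP-D3(BJ)/def2-SVP moves the barrier, counted from the reactant at its lowest located minimum, by 0.7 kcal/mol, which counts as about the same.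

That leaves the end of the path. The step has a reaction energy in electronic energy between the minima at the two ends of the path at ωB97M-V/def2-TZVP//B3LYP-D3(BJ)/def2-SVP in the gas phase that comes to -53.9 kcal/mol. The path shows a reaction energy in electronic energy between the minima at the two ends of the path at B3LYP-D3(BJ)/def2-SVP in the gas phase that comes to -45.0 kcal/mol.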